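`C=[CH:6]/[C:8](C)=[C:4](/O)[O:9]C`

Three bonds change between the drawn structures: C6-O9 forms, while C8-C6 breaks and C4-O9 breaks. The reaction is `C=[CH:6]/[C:8](C)=[C:4](/O)[O:9]C>>C=[CH:6][O:9]C.C[C:8]#[C:4]O`. In the reactant `C=[CH:6]/[C:8](C)=[C:4](/O)[O:9]C`, C6 is the inner carbon of a vinyl group and is bonded to C8. C8 carries a methyl group and is joined by a double bond to C4. C4 bears a hydroxyl group and the methoxy oxygen O9. The products are the vinyl ether `C=[CH:6][O:9]C`, in which C6 is bonded to O9, and the alkyne `C[C:8]#[C:4]O`, in which C4 and C8 share a triple bond. The methoxy oxygen thus exchanges C4 for C6 as its bonding partner, and the vinyl carbon exchanges C8 for O9. The four reacting atoms, C6, C8, C4 and O9, form a ring of four atoms at the transition state. Two of its edges are bonds of the reactant that break, one edge is the new bond, and the fourth, C4-C8, rises to a triple bond.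

Several questions are open. How close is O9 to C6 at the saddle point, and how stretched are the two bonds that are given up? The calculation gives C6-O9 at 1.58 Å and C8-C6 at 1.65 Å and C4-O9 at 1.99 Å at the transition state. Lengths of different kinds of bond are awkward to set against each other, and bond orders are the natural next measure; the bond orders are of Wiberg's kind, in the IAO basis and the charges are IAO charges, at B3LYP-D3(BJ)/def2-SVP on the data set's geometries. Which of the two breaking bonds holds the greater bond order at the saddle point? The calculation finds that the bond order of C8-C6 at the transition state, 0.74, is larger than that of C4-O9, 0.32. How does each value stand as a share of the change between reactant and product? For the two breaking bonds, C4-O9 has made 68% of its change in bond order at the transition state, and C8-C6 has made 30% of its change in bond order. For the new bond, C6-O9 has made 66% of its change in bond order. On the vinyl carbon, which gives up one partner and takes another: at the transition state, C6-O9 is further along than C8-C6. The remaining edge of the ring is described by a bond order of 1.99 for C4-C8 at the transition state. Where does the saddle point lie between the two sides? By the calculation, the three forming and breaking bonds have made 55% of their change in bond order on average, and the transition state is central.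

How is charge spread over the parting pair C4 and O9? The calculation places 0.25 e on C4 at the transition state and -0.38 e on O9.

The energies come next, with one convention stated beforehand: unless something else is named, an energy here is an electronic energy at B3LYP-D3/TZVP in the gas phase, and a barrier is counted from the reactant as the data set optimised it on its own. Bond orders and charges are ours, at B3LYP-D3(BJ)/def2-SVP on the geometries of the RGD1 data set; the energies are that set's own, at B3LYP-D3/TZVP; the set assigned the saddle point to this reaction with a trained classifier, and it reports no path followed from it at a DFT level. How high is the barrier for a step that gives up two bonds in a ring of four atoms? The calculation gives a barrier of 105.2 kcal/mol in electronic energy at B3LYP-D3/TZVP in the gas phase (above the reactant as the data set optimised it on its own). How do the two sides compare? The calculation gives a reaction energy in electronic energy at B3LYP-D3/TZVP in the gas phase (between the molecules of the two sides, each as the data set optimised it on its own) that comes to 49.7 kcal/mol. For the back reaction, in which the vinyl ether and the alkyne combine, the calculation gives a reverse barrier of 55.5 kcal/mol in electronic energy at B3LYP-D3/TZVP in the gas phase (above the separate products, each as the data set optimised it on its own).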